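What could the forecaster see? It had a drawing and what the step does to it. The reactant is `C[C@@:4]1(c2ncco2)[CH2:3][C:9](=O)[O:5]1`, a four-membered ring made of C3, C4, O5 and C9. C3 is a methylene group. C9 carries a carbonyl oxygen outside the ring and is bonded to C3 and O5. C4 is bonded to C3 and O5 as well, and it bears a methyl group and an oxazole ring, attached through the ring carbon between nitrogen and oxygen. The other side of the arrow holds the alkene `[CH2:3]=[C:4](C)c1ncco1` and carbon dioxide `O=[C:9]=[O:5]`. C3-C9 and C4-O5 break. C3-C4 rises to a double bond, and O5-C9 rises to a double bond as well.

What the drawing withholds is everything that has to be known here: how high the step climbs, how long the two breaking bonds are at the transition state, and where along the path that transition state stands.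

The forecaster reasoned that C4-O5 would stretch first and furthest, because positive character at C4 could spread over its substituents. It reasoned that the departing oxygen and the carbonyl group would take up the negative character. C3-C9 was expected to give way only later and to be moderately stretched at the transition state. The forecaster judged that the methyl group and the oxazole ring should both stabilise electron deficiency at C4, and that this should pull the barrier down. The forecaster concluded with one figure for the barrier and one length for each breaking bond. It pictured a central transition state.

Each of these claims can be checked in turn, and the height comes first. What does a height mean here, and from where is it taken? Energies are given in free energy (harmonic, 1 M) at B3LYP-D3(BJ)/def2-TZVP//B3LYP-D3(BJ)/def2-SVP in the gas phase, unless something else is named, and a barrier is counted from the reactant at its lowest located minimum. How much does the answer depend on the method chosen? In the calculation, keeping the structures of the saddle point and of the minima on both sides as B3LYP-D3(BJ)/def2-SVP gave them, the barrier in free energy (harmonic, 1 M) above the reactant at its lowest located minimum in the gas phase is 26.1 kcal/mol at B3LYP-D3(BJ)/def2-SVP, 26.7 kcal/mol at B3LYP/6-31G(d), 31.3 kcal/mol at PBE0-D3(BJ)/def2-SVP, 34.8 kcal/mol at ωB97M-V/def2-TZVP and 23.3 kcal/mol at B3LYP-D3(BJ)/def2-TZVP. The blind forecast of 31.0 kcal/mol for the barrier in free energy (harmonic, 1 M) above the reactant at its lowest located minimum at B3LYP-D3(BJ)/def2-TZVP//B3LYP-D3(BJ)/def2-SVP in the gas phase lies 7.7 kcal/mol over the calculated value.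

Two further questions on energy remain before the geometry. What is the balance of the whole step? For the two sides of the arrow, the calculation reports a reaction energy in free energy (harmonic, 1 M) between the separate, relaxed molecules of the two sides at B3LYP-D3(BJ)/def2-TZVP//B3LYP-D3(BJ)/def2-SVP in the gas phase that comes to -29.8 kcal/mol. And how does a surrounding medium bear on the climb? Going from the gas phase to the SMD (solvation model based on density) continuum model of toluene at B3LYP-D3(BJ)/def2-SVP, in electronic energy, lowers the barrier, counted from the reactant at its lowest located minimum, by 2.2 kcal/mol. In the same way, going from the gas phase to the SMD (solvation model based on density) continuum model of acetonitrile at B3LYP-D3(BJ)/def2-SVP, in electronic energy, lowers the barrier, counted from the reactant at its lowest located minimum, by 4.6 kcal/mol.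

Which lengths does the transition state have, bond by bond? For the carbon-carbon bond of the ring, the optimised structures give C3-C9 at 1.52 Å at the reactant end of the path and C3-C9 at 1.71 Å at the transition state. The forecast of 1.90 Å for C3-C9 is 0.19 Å longer than the calculated value. For the carbon-oxygen bond of the ring, the same path has C4-O5 at 1.48 Å at the reactant end of the path and C4-O5 at 2.27 Å at the transition state. The forecast of 2.20 Å for C4-O5 is 0.07 Å shorter than the calculated value and counts as a hit.

Do lengths alone say how much bonding is left? They leave that open. Bond orders are Wiberg bond orders in the IAO basis and charges are IAO charges, at B3LYP-D3(BJ)/def2-SVP. The optimised saddle structure carries a bond order of 0.66 for C3-C9 at the transition state and a bond order of 0.14 for C4-O5. The other two ring bonds show a bond order of 1.18 for C3-C4 and a bond order of 1.48 for O5-C9.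

Does the path run through one stage or several? Along the path the bonds change in one stage. As for the sequence, along the path C3-C9 lags behind C4-O5. How far has each breaking bond come by the saddle point? C3-C9 has made 31% of its change in bond order at the transition state, and C4-O5 has made 84% of its change in bond order. The two breaking bonds have made 57% of their change in bond order on average. The blind forecast that the transition state would be central holds: this is a central transition state. For steps of this kind the more reliable ωB97M-V/def2-TZVP puts the reaction energy about 7 kcal/mol higher than B3LYP-D3(BJ)/def2-TZVP does, which would make it about -23 kcal/mol in free energy for this step.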